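What happens to the barrier of this ring closure when the methyl group on the alkyne is replaced by a methoxy group?

Good question; let us start with the drawing. Here is the methoxy member: `CC/[N+:5]([O-:8])=[CH:6]/c1ccccc1.CO[C:9]#[CH:7]>>CC[N:5]1[O:8][C:9](OC)=[CH:7][C@H:6]1c1ccccc1`. One partner is `CC/[N+:5]([O-:8])=[CH:6]/c1ccccc1`. Its C6 carries a phenyl group and a hydrogen and is double-bonded to N5, which also carries an ethyl group and O8. The other partner is `[CH:7]#[C:9]OC`, an alkyne whose end C7 carries a hydrogen and whose other carbon C9 carries the methoxy group. In the methyl member that partner is `[CH:7]#[C:9]C`, with a methyl group on C9 in its place. The rest of the drawing is identical. Two bonds form, C6-C7 and O8-C9, and a five-membered ring closes. The group we change sits directly on C9, an atom that gains a bond.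

What could one say before any calculation? The forecaster reasoned that the oxygen of the methoxy group would push electron density onto C7 and leave C9 electron-poor. The forecaster judged that each new bond would join an electron-rich end to an electron-poor end. The forecaster argued that the methoxy group would also raise the filled orbital of the alkyne and tighten its interaction with the empty orbital of the nitrone. The forecaster thought the methyl group would give only weak donation and leave a wider orbital gap. The forecaster expected the methoxy member to have the lower barrier and guessed a size for the difference.

Unless something else is named, barriers are counted from the separated molecules and given in electronic energy, in the gas phase, at ωB97M-V/def2-TZVP//B3LYP-D3(BJ)/def2-SVP. The blind forecast that the methoxy member would have the lower barrier holds: the barrier in electronic energy above the separated molecules at ωB97M-V/def2-TZVP//B3LYP-D3(BJ)/def2-SVP in the gas phase for the methyl member, 17.5 kcal/mol, is higher than that for the methoxy member, 15.1 kcal/mol. On the size of the difference, the blind forecast of 3.0 kcal/mol for the gap by which the methoxy member would lie below the other, both barriers taken in electronic energy above the separated molecules at ωB97M-V/def2-TZVP//B3LYP-D3(BJ)/def2-SVP in the gas phase, came out 0.6 kcal/mol too large, which counts as a hit. Stepping from one member to the other, the barrier in electronic energy above the separated molecules at ωB97M-V/def2-TZVP//B3LYP-D3(BJ)/def2-SVP in the gas phase of the methoxy member lies 2.4 kcal/mol below that of the methyl member. A second pair of barriers comes from the method that built the geometries: the barrier in electronic energy above the separated molecules at B3LYP-D3(BJ)/def2-SVP in the gas phase for the methoxy member, 10.5 kcal/mol, is lower than that for the methyl member, 13.5 kcal/mol.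

Next we open the two transition states and go through them one atom at a time. The charges are IAO charges and the bond orders are of Wiberg's kind, in the IAO basis, at B3LYP-D3(BJ)/def2-SVP. The transition state is early in both members. The group stands on C9. The bond to ask about next is O8-C9. O8-C9 at the transition state of the methoxy member, 2.16 Å, is longer than that bond at the transition state of the methyl member, 2.10 Å. Then look at the other new bond, C6-C7, and at C6 itself: the two members are about the same in the C6-C7 distance and the charge on C6, all at the transition state. Where does each member end up? The reaction energy in electronic energy between the separate, relaxed molecules of the two sides at ωB97M-V/def2-TZVP//B3LYP-D3(BJ)/def2-SVP in the gas phase for the methoxy member, -55.5 kcal/mol, is lower than that for the methyl member, -46.7 kcal/mol.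

Now return to the atoms of the bond at C9. The charge on C9 at the transition state of the methyl member, 0.05 e, is more negative than that at the transition state of the methoxy member, 0.20 e. Its partner O8 comes next: the charge on O8 at the transition state of the methoxy member, -0.48 e, is more negative than that at the transition state of the methyl member, -0.44 e. One atom remains, the alkyne end that carries the hydrogen. The charge on C7 at the transition state of the methyl member, -0.28 e, is more positive than that at the transition state of the methoxy member, -0.35 e. Does the charge on C7 go along with the barrier in this pair?

In this pair the lower barrier in electronic energy above the separated molecules at ωB97M-V/def2-TZVP//B3LYP-D3(BJ)/def2-SVP in the gas phase goes with the more negative charge on C7 at the transition state.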